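`COC(OC)[C:9](=[O:7])[CH:6]=[C:4]=[O:8].C[C:2](C(F)(F)F)=[O:3]`

Notes to self on one saddle point, starting from the drawing. C9 carries the dimethoxymethyl group and the carbonyl oxygen O7, and beside it sits C6, a single CH that links to the ketene carbon C4 with its oxygen O8. On the partner, C2 bears a methyl group and a trifluoromethyl group beside its carbonyl oxygen O3.

The step as drawn: `COC(OC)[C:9](=[O:7])[CH:6]=[C:4]=[O:8].C[C:2](C(F)(F)F)=[O:3]>>COC(OC)[C:9]1=[CH:6][C:4](=[O:8])[O:3][C@@:2](C)(C(F)(F)F)[O:7]1`.

As drawn, from left to right, this step is a [4+2] cycloaddition of an alpha-oxoketene with a carbonyl compound to a 1,3-dioxin-4-one.

Two bonds form: O7-C2 and C4-O3. C9-C6 rises to a double bond, while O7-C9, C6-C4 and C2-O3 each drop to a single bond. The product as drawn holds a six-membered ring.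

What would one guess from this alone? The forecaster reasoned that C4 is the most electron-poor site and that the trifluoromethyl group makes C2 far more willing to accept an oxygen. The forecaster expected a low barrier because it reasoned that the ketene gives up its cumulated bonds for a conjugated lactone. The forecaster also expected the step to run clearly downhill in electronic energy because the trifluoromethyl group would stabilize a tetrahedral C2 flanked by two oxygens.

Now the convention for everything below: what follows is electronic energy at ωB97M-V/def2-TZVP on geometries from B3LYP-D3(BJ)/def2-SVP in the gas phase wherever nothing else is named, with each barrier counted from the separated molecules. The calculation gives a barrier in electronic energy above the separated molecules at ωB97M-V/def2-TZVP//B3LYP-D3(BJ)/def2-SVP in the gas phase that comes to 4.0 kcal/mol.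

The blind forecast of 11.0 kcal/mol for the barrier in electronic energy above the separated molecules at ωB97M-V/def2-TZVP//B3LYP-D3(BJ)/def2-SVP in the gas phase came out 7.0 kcal/mol too high.

Keep the saddle point and change the kind of energy. Zero-point energy comes first, with a barrier in electronic energy with zero-point energy above the separated molecules at ωB97M-V/def2-TZVP//B3LYP-D3(BJ)/def2-SVP in the gas phase that comes to 5.7 kcal/mol. Enthalpy brings a barrier in enthalpy above the separated molecules at ωB97M-V/def2-TZVP//B3LYP-D3(BJ)/def2-SVP in the gas phase that comes to 5.0 kcal/mol. On to free energy, which shows a barrier in free energy (harmonic, 1 atm) above the separated molecules at ωB97M-V/def2-TZVP//B3LYP-D3(BJ)/def2-SVP in the gas phase that comes to 19.7 kcal/mol.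

The treatment of low modes after Grimme gives each vibration an entropy between that of a harmonic oscillator and that of a free rotor, closer to the rotor the softer the vibration, while zero-point energy and enthalpy stay harmonic.

Swapping that in, we get a barrier in free energy (low modes after Grimme, 1 atm) above the separated molecules at ωB97M-V/def2-TZVP//B3LYP-D3(BJ)/def2-SVP in the gas phase that comes to 20.3 kcal/mol. A change of standard state leaves a barrier in free energy (harmonic, 1 M) above the separated molecules at ωB97M-V/def2-TZVP//B3LYP-D3(BJ)/def2-SVP in the gas phase that comes to 17.8 kcal/mol. Both changes at once give a barrier in free energy (low modes after Grimme, 1 M) above the separated molecules at ωB97M-V/def2-TZVP//B3LYP-D3(BJ)/def2-SVP in the gas phase that comes to 18.4 kcal/mol.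

All of that starts from the separated molecules. Now the other starting point. From there the climb is a barrier in electronic energy above the complex of the two partners at ωB97M-V/def2-TZVP//B3LYP-D3(BJ)/def2-SVP in the gas phase that comes to 11.0 kcal/mol. The same start in free energy gives a barrier in free energy (harmonic, 1 M) above the complex of the two partners at ωB97M-V/def2-TZVP//B3LYP-D3(BJ)/def2-SVP in the gas phase that comes to 13.6 kcal/mol.

Now the distance between the two zeros. Counted from the complex of the two partners the barrier in electronic energy at B3LYP-D3(BJ)/def2-SVP in the gas phase is 9.4 kcal/mol higher than counted from the separated molecules. The depth of the complex is no sharp number here: in a double-zeta basis close partners borrow each other's basis functions, and that lowers both the complex and the transition state by a few kcal/mol against the separated molecules.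

Last, where the step leads. The path ends with a reaction energy of -20.1 kcal/mol in electronic energy between the minima at the two ends of the path at B3LYP-D3(BJ)/def2-SVP in the gas phase. The same two ends carry a reaction energy of -22.0 kcal/mol in electronic energy between the minima at the two ends of the path at ωB97M-V/def2-TZVP//B3LYP-D3(BJ)/def2-SVP in the gas phase. The two sides taken apart show a reaction energy of -29.1 kcal/mol in electronic energy between the separate, relaxed molecules of the two sides at ωB97M-V/def2-TZVP//B3LYP-D3(BJ)/def2-SVP in the gas phase. The blind forecast of -21.0 kcal/mol for the reaction energy in electronic energy between the separate, relaxed molecules of the two sides at ωB97M-V/def2-TZVP//B3LYP-D3(BJ)/def2-SVP in the gas phase came out 8.1 kcal/mol too high.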